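At the reactant end of this path I have two separate molecules on the page and no bond between them. The reaction as drawn is `CC(C)(C)[N+:6](=[CH2:3])[O-:4].CO[C:8]#[C:5]C>>CO[C:8]1=[C:5](C)[O:4][N:6](C(C)(C)C)[CH2:3]1`. As drawn, from left to right, this step is a 1,3-dipolar cycloaddition of a nitrone to an alkyne.

Take the left-hand molecule, `[CH2:3]=[N+:6]([O-:4])C(C)(C)C`. C3 is a methylene end, joined by a double bond to N6. N6 carries the tert-butyl group and a formal positive charge, and it is also bonded to O4, which carries the formal negative charge. So C3, N6 and O4 make a chain of three atoms, with a carbon at one end and a charged oxygen at the other. The right-hand molecule is `C[C:5]#[C:8]OC`. Here C8 and C5 are joined by a triple bond, C8 holds the methoxy group and C5 holds a methyl group.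

The product side, `CO[C:8]1=[C:5](C)[O:4][N:6](C(C)(C)C)[CH2:3]1`, holds a ring of five atoms: C3, C8, C5, O4 and N6. Reading across the arrow, two bonds form, C3-C8 and O4-C5. So the carbon with the methoxy group ends up on the methylene carbon, and the carbon with the methyl group ends up on the oxygen. C3-N6 drops to a single bond. C8-C5 is a triple bond on the left and a double bond on the right. The tert-butyl group stays on N6, and the methoxy and methyl groups stay on their carbons.

What a drawing leaves open is the energy, and where along the path the top of the climb sits. The level is B3LYP-D3(BJ)/def2-SVP in the gas phase, the energies are given in electronic energy and a barrier is counted from the complex of the two partners, unless something else is named. By bond order is meant the Wiberg bond order in the IAO basis.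

The atoms to watch are C3 and C8 on one side, O4 and C5 on the other. Once 1% of the stretch of the path in which the bonds change lies behind, the electronic energy at B3LYP-D3(BJ)/def2-SVP in the gas phase has come to 8.6 kcal/mol above the complex of the two partners; C3-C8 measures 2.61 Å (bond order 0.06), O4-C5 measures 2.60 Å (0.05).

Where on the path does the transition state lie? The transition state is reached at 37% of the stretch of the path in which the bonds change. How far have the two new bonds come by then? Early or late is judged here by the bond orders: on average the two forming bonds have come 30% of their way at the transition state (early under 40%, late over 60%), which makes it early; the place on the way, in per cent of the stretch, is a second measure. And how high is that transition state? The calculation finds a 16.2 kcal/mol barrier at B3LYP-D3(BJ)/def2-SVP in the gas phase, in electronic energy, above the complex of the two partners. Beside it stands an 18.9 kcal/mol barrier at ωB97M-V/def2-TZVP//B3LYP-D3(BJ)/def2-SVP in the gas phase, in electronic energy, above the complex of the two partners. The path has a single stage.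

Now back to the ring atoms, and to C3-C8 and O4-C5 in particular. Once 99% of the stretch of the path in which the bonds change lies behind, the electronic energy at B3LYP-D3(BJ)/def2-SVP in the gas phase has come to 29.5 kcal/mol below the complex of the two partners; C3-C8 measures 1.52 Å (bond order 0.96), O4-C5 measures 1.48 Å (0.93). At 99% of that stretch the path is not yet at its end: the energy there lies 13.6 kcal/mol above the minimum at the product end of the path. Across the step as drawn there is a -43.1 kcal/mol reaction energy at B3LYP-D3(BJ)/def2-SVP in the gas phase, in electronic energy, between the minima at the two ends of the path.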